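`C[C:4](Cl)=[C:8]=O.CC(C)[CH:2]=[O:3]>>CC(C)[C@H:2]1[C@@:4](C)(Cl)[C:8](=O)[O:3]1`

`CC(C)[C:4](C)=[C:8]=O.CC(C)[CH:2]=[O:3]>>CC(C)[C@:4]1(C)[C:8](=O)[O:3][C@@H:2]1C(C)C`

Each of the two reactions drawn here, read from left to right, is a [2+2] cycloaddition of a ketene with a carbonyl compound to a beta-lactone.

What stays the same in both reactions is the aldehyde `CC(C)[CH:2]=[O:3]`, whose carbonyl carbon C2 bears a hydrogen and an isopropyl group and whose oxygen is O3. The ketene skeleton is also common to both: C4 is doubly bonded to C8, C8 is doubly bonded to its own oxygen, and C4 carries a methyl group. The ketene of the chloro member is `C[C:4](Cl)=[C:8]=O`, and that of the isopropyl member is `CC(C)[C:4](C)=[C:8]=O`. In each reaction, the new bonds C4-C2 and C8-O3 form, while C4-C8 and C2-O3 each drop to a single bond. The one group that is changed sits on C4, an atom that gains a bond: it is a chlorine atom in the chloro member and an isopropyl group in the isopropyl member. Each product, `CC(C)[C@@H:2]1[O:3][C:8](=O)[C@:4]1(C)Cl` from the chloro member and `CC(C)[C@H:2]1[O:3][C:8](=O)[C@@:4]1(C)C(C)C` from the isopropyl member, is a beta-lactone, a four-membered ring of three carbons and one oxygen. Around the ring, C2 is bonded to C4, C4 to C8, C8 to O3 and O3 to C2. The oxygen on C8 remains outside the ring as a carbonyl oxygen, and C2 keeps its hydrogen and its isopropyl group.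

Two barriers that lie 1.0 kcal/mol or less apart count as too close to call; the two barriers have one kind of zero: the separated molecules; the geometries come from B3LYP-D3(BJ)/def2-SVP for both kinds of energy, the harmonic frequencies from the same level; all barriers here come from one level, B3LYP-D3(BJ)/def2-SVP, in the gas phase; the zero-point-corrected energy is the electronic energy plus the zero-point energy of the harmonic vibrations. In electronic energy, the chloro member has a barrier of 16.3 kcal/mol and the isopropyl member one of 22.9 kcal/mol; the gap is 6.6 kcal/mol, and the lower barrier is the chloro member's. The barriers in the zero-point-corrected energy are 17.6 kcal/mol for the chloro member and 24.2 kcal/mol for the isopropyl member; the chloro member's is the lower by 6.6 kcal/mol. The change from electronic energy to the zero-point-corrected energy moves the chloro member's barrier by +1.3 kcal/mol and the isopropyl member's by +1.3 kcal/mol: taken as the isopropyl member's barrier less the chloro member's, the gap is +6.6 kcal/mol before the change and after, no move to the tenth. Over 461 counted pairs, made of 357 reactions of this class, the median size of a barrier's move is 1.6 kcal/mol, that of a gap's move 0.1 kcal/mol; 0.3 kcal/mol or less holds for eight of ten gaps; 338 of the pairs have a gap that is called in electronic energy: in the zero-point-corrected energy the order is kept in 333 of these, turned round in none and too close to call in 5; this pair is among those counted. If a further pair of this class is in question, the estimate of the gap in the zero-point-corrected energy is the gap in electronic energy, to within 0.3 kcal/mol in eight cases of ten; the barriers themselves move at least twice as far: 1.6 kcal/mol in the median against 0.1 kcal/mol; none of these numbers says how accurate the harmonic treatment is. The gap of this pair moves by 0.0 kcal/mol, which lies within the 0.3 kcal/mol of eight in ten; the chloro member has the lower barrier in electronic energy and in the zero-point-corrected energy alike: the order holds.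

How often such an estimate holds was counted on some computed cases of the class; for further cases it may hold less often.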